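The bonds to be made and broken in `[H]/N=[C:4](\N)[NH:7][CH2:1][NH2:3]>>[NH:7]=[CH2:1].N=[C:4](N)[NH2:3]` are these: C4-N3 forms, N7-C4 breaks and C1-N3 breaks. The steps classed with this one are steps that start from one molecule, taken from a public data set and computed anew; they share one pattern of bonds with it: a carbon-nitrogen bond forms, two carbon-nitrogen bonds break and a carbon-nitrogen single bond becomes a double bond. The class takes in which changing bonds share an atom and leaves out all else in a structure; in size the members go up to 10 non-hydrogen atoms. The reactant is a guanidine with an aminomethyl group on one of its nitrogens, an open chain with no ring as drawn, and no atom in it carries a formal charge. Its central carbon C4 carries three nitrogens: a doubly bonded imino nitrogen, an unlabelled amino group and N7. N7 bears one hydrogen and joins C4 to the methylene carbon C1. C1 bears two hydrogens and the terminal amino nitrogen N3, which lies three bonds from C4 along the chain, through C1 and N7. In this step N3 changes its carbon, from C1 to C4: C1-N3 breaks and C4-N3 forms. In the same step N7-C4 breaks and C1-N7 rises to a double bond. At the saddle point C1, N7, C4 and N3 form a ring of four atoms. The single reactant gives two neutral products: methanimine, with its new double bond C1-N7 between a methylene carbon and a nitrogen bearing one hydrogen, and guanidine, in which C4 now bears the amino nitrogen N3 in the place of N7. Counted from the minimum at the reactant end of the path: electronic energies, gas phase, geometries from B3LYP-D3(BJ)/def2-SVP throughout. Between M06-2X/def2-TZVP and ωB97M-V/def2-TZVP this step's barrier moves by -1.1 kcal/mol: from 62.7 kcal/mol to 61.6 kcal/mol. The 162 steps of its class computed alike show -1.2 kcal/mol in the median for that change, eight of ten between -1.9 kcal/mol and -0.5 kcal/mol: this step lies inside that span. To estimate the barrier at ωB97M-V/def2-TZVP of a next step computed alike, take its barrier at M06-2X/def2-TZVP, add the median of the class and keep 0.7 kcal/mol as allowance; eight of ten or more of the counted steps lay inside. This step's own barriers, 62.7 kcal/mol at M06-2X/def2-TZVP and 61.6 kcal/mol at ωB97M-V/def2-TZVP, differ by 1.1 kcal/mol; adding the median gives 61.5 kcal/mol and leaves 0.1 kcal/mol: within the allowance. This step belongs to the 162 steps counted.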